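`CO[C:4]1=[CH:5][C@:3](C)([C:1](C)=O)[CH:9]=[CH:7]1`

In the reactant, C3 bears a methyl group and an acetyl group whose carbonyl carbon is C1, and its four neighbours are all carbons: the methyl carbon, C1, and the ring atoms C5 and C9. The ring atoms C5 and C9 each carry one hydrogen, and the methoxy group sits on C4, which is bonded to C5 and to C7, the third ring carbon with one hydrogen. The reaction as drawn is `CO[C:4]1=[CH:5][C@:3](C)([C:1](C)=O)[CH:9]=[CH:7]1>>CO[C:4]1=[CH:7][CH:9]=[C:3](C)[C@H:5]1[C:1](C)=O`. As drawn, from left to right, this step is a [1,5]-sigmatropic shift of an acyl group around a cyclopentadiene ring.

The ring of the reactant has five members, all of them carbon, and it holds two double bonds. These lie between C4 and C5 and between C7 and C9, and the single bond C4-C7 joins them into a diene. C3 is the one saturated ring atom, and it is a stereocentre as drawn. In this step the new bond C1-C5 forms and C1-C3 breaks, so the acetyl group passes from C3 to its ring neighbour C5. Its methyl group and its carbonyl oxygen stay on C1. The methyl group on C3 stays where it is. In the same step the ring's bonds change their orders: C3-C9 rises to a double bond and C4-C7 rises to a double bond, while C5-C4 drops to a single bond and C7-C9 drops to a single bond. The product is again a diene, now with its double bonds between C3 and C9 and between C4 and C7, joined through C7-C9. C5 is now the saturated ring atom and the stereocentre, bonded to its hydrogen, to C1, to C3 and to C4. It stands between the ring carbon with the methyl group and the ring carbon with the methoxy group. The hydrogens on C7 and C9 stay in place, and the methoxy group stays on C4, so the product is an isomer of the reactant.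

At B3LYP-D3(BJ)/def2-SVP in the gas phase: electronic energies, counted from the minimum at the reactant end of the path; a bond's progress is the share made of its change in Wiberg bond order between the path's two ends. 21.4 kcal/mol up to the saddle point, -0.3 kcal/mol from end to end of the path. The saddle point in numbers: C1-C5 1.84 Å (bond order 0.48) and C1-C3 1.87 Å (bond order 0.46). 50%: so far, on the mean, the two forming and breaking bonds have come at the saddle point; over 97 steps of the class, computed alike, the median is 50%, and the middle eight tenths run from 48% to 52%: this step lies inside that span. These steps split at their median reaction energy, -1.7 kcal/mol: the half with the lower reaction energies has its saddle points at a median of 49%, the other half at 50%: within a point of each other: in this class the two halves do not part; this step is of the half with the higher reaction energies. Three classes computed alike, in the order of their median reaction energies, each with that median and with the median of how far the bonds have come at its saddle points: a reduction of a carbonyl group by a borane (hydride from boron to carbon), 133 steps: -41.1 kcal/mol, 31%; a 1,3-dipolar cycloaddition of an azide to an alkene, 468 steps: -20.4 kcal/mol, 35%; this step's class, 97 steps: -1.7 kcal/mol, 50%. On a next step of this step's class allow for 2 points to either side of the class's median: eight of ten or more of its steps lie within that.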